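Which bonds have to be made and broken in `C[C:3](C)(C)[CH:2]=O.O=[C:9]=[CH2:5]>>C[C:3](C)(C)[C:9](=O)[CH2:5][CH:2]=O`, and how much does its barrier depend on the way it is calculated?

Two bonds have to be made, C3-C9 and C5-C2, and one has to be broken, C3-C2, while C5-C9 drops to a single bond. What is called its class here: steps of two public data sets, computed anew, whose bonds form, break and change in order between the same elements and in the same pattern as this one's.

Let us take the two molecules in turn. One of them, `C[C:3](C)(C)[CH:2]=O`, is an aldehyde. C2 is its carbonyl carbon: it carries one hydrogen and a double bond to oxygen, and its remaining bond goes to C3. C3 is a quaternary carbon, and besides C2 it bears three methyl groups, which makes it the centre of a tert-butyl group on the aldehyde carbon.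

The other molecule, `[CH2:5]=[C:9]=O`, is ketene, a short chain of oxygen, C9 and C5. C9 is the central carbon, with a double bond to oxygen on one side and a double bond to C5 on the other, and it bears no hydrogen. C5 is a methylene end with two hydrogens.

C3-C2 is the bond that breaks, and it is the one tying the tert-butyl group to the aldehyde carbon. C3 keeps its three methyl groups and takes part in the new bond C3-C9. C2 keeps its hydrogen and its oxygen and takes part in the new bond C5-C2. At the saddle point the reacting atoms C3, C2, C5 and C9 form a ring of four atoms.

The product, `C[C:3](C)(C)[C:9](=O)[CH2:5][CH:2]=O`, has a ketone at C9, which now bears the tert-butyl group, and an aldehyde at C2, with the methylene C5 between them.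

Geometries from B3LYP-D3(BJ)/def2-SVP; on them electronic energies in the gas phase, barriers from the separated molecules.

This step's barrier reads 68.8 kcal/mol at B3LYP/def2-SVP and 62.2 kcal/mol at B3LYP-D3(BJ)/def2-SVP, a move by -6.6 kcal/mol.

The class's own record, 189 steps computed alike: a median move of -7.1 kcal/mol, eight of ten from -8.6 kcal/mol to -5.6 kcal/mol: this step lies inside that span.

A next step of this class computed alike: its barrier at B3LYP/def2-SVP plus the class's median, give or take 1.5 kcal/mol, is what to expect at B3LYP-D3(BJ)/def2-SVP: it held in eight of ten or more of these steps.

On this step itself 68.8 kcal/mol with the median added gives 61.7 kcal/mol, 0.5 kcal/mol from the 62.2 kcal/mol at B3LYP-D3(BJ)/def2-SVP: within that allowance; taken as it is, the barrier at B3LYP/def2-SVP misses that at B3LYP-D3(BJ)/def2-SVP by 6.6 kcal/mol; this step is one of the 189 steps counted.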